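The forecaster could see the two drawn reactants, the drawn product and the list of bonds that change; it could see no energy, no length and no bond order. The reactants are `C[C:7](O)=[O:6]` and `C#[C:1][C:3](N)=O`, and the product is the single molecule `C#[C:1][C@:7](C)(O)[O:6][C:3](N)=O`. In the acid, C7 carries a methyl group, a hydroxyl group and the doubly bonded O6. In the amide, C3 carries the amino group, its own carbonyl oxygen and C1, which belongs to the terminal alkyne. In the product C7 has four single bonds, one of them to C1, and O6 bridges C7 and C3. Between the drawings, C7-C1 forms, O6-C3 forms and C3-C1 breaks, while C7-O6 drops to a single bond. The four reacting atoms make up a ring of four atoms at the transition state.

The forecaster reasoned that O6 is a poor nucleophile. It reasoned further that C3 would be a reluctant partner, since the amino group should damp its electrophilicity. The forecaster thought that C1 could carry negative charge fairly well in a bridged position, but it expected a carbonyl carbon to be an unnatural site to leave. The forecaster argued that the product gives up a strong carbon-carbon bond and a carbonyl double bond for a tetrahedral centre and a carbamate linkage. It therefore expected the product to lie above the reactants in energy, so that the transition state should be late. From the small ring and the two weak partners the forecaster expected a very high barrier. A late transition state, the forecaster reasoned, should have both forming bonds fairly short.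

The energies are electronic energies at B3LYP-D3/TZVP in the gas phase, each side as the set optimised it, each molecule on its own: the energies and the saddle point come from the RGD1 data set, which assigned the saddle point to this reaction with a trained classifier and reports no path followed from it at a DFT level. Ours are the bond orders (Wiberg, IAO basis) and the IAO charges, at B3LYP-D3(BJ)/def2-SVP on the set's geometries.

The geometry of the saddle point comes before the energies. Between the acid carbon and the alkyne carbon the optimised structure has C7-C1 measuring 2.39 Å at the transition state. For this distance, the forecast of 2.20 Å for C7-C1 was 0.19 Å too short. The contact between oxygen and the amide carbon appears with O6-C3 measuring 1.50 Å. The forecast of 1.85 Å for O6-C3 was 0.35 Å too long. The breaking bond is found with C3-C1 measuring 2.16 Å.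

The bond orders describe the same picture in another unit. On how far each has come: C7-C1 has made 16% of its change in bond order, and O6-C3 has made 72% of its change in bond order. For the breaking bond, C3-C1 has made 67% of its change in bond order. Between the two forming bonds, at the transition state, O6-C3 is further along than C7-C1. The carbonyl bond of the acid shows a bond order of 1.17 for C7-O6 at the transition state. Averaged over the ring, the three forming and breaking bonds have made 52% of their change in bond order on average, and the analysis assigns a synchronicity of 0.65 at the transition state. As to the position of the saddle point, the blind forecast that the transition state would be late does not hold: this is a central transition state.

The energies remain. The balance between the two sides is a reaction energy of -6.5 kcal/mol. At this level, the blind forecast that the product would lie above the separate reactants does not hold. For the back reaction the calculation has a reverse barrier above the product that comes to 68.2 kcal/mol. In the forward direction the calculation gives a 61.6 kcal/mol barrier above the separate reactants. On this height, the blind forecast of 58.0 kcal/mol for the barrier was 3.6 kcal/mol too low.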